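Working notes on one step, as drawn: `O=C(N1CCN([C@H](c2ccccc2)c2ccc(Cl)cc2)CC1)/[CH:8]=[CH:4]/c1ccccc1Cl.C1[CH:3]=[CH:1][CH:2]=[CH:5]1>>O=C(N1CCN([C@H](c2ccccc2)c2ccc(Cl)cc2)CC1)[C@@H:8]1[C@@H:4](c2ccccc2Cl)[C@H:3]2C[C@@H:5]1[CH:2]=[CH:1]2`. First thing on seeing this pair: the forecaster judged that the alkene of the substrate would be only modestly activated. The reaction is a Diels-Alder reaction.

Reading the drawing before going on. The substrate is the left-hand molecule and the cyclopentadiene is the right-hand one. C8 carries the amide carbonyl and C4 carries the ortho-chlorophenyl ring. In the cyclopentadiene, C3 and C5 are the ring carbons next to the methylene. C3-C1 and C2-C5 are its double bonds, and C1-C2 is the single bond between them. C4-C3 and C8-C5 form. C8-C4 turns into a single bond, C3-C1 and C2-C5 drop to single bonds, and C1-C2 rises to a double bond. In the product the methylene bridges C3 and C5.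

The forecaster was shown the structures, the changing bonds, the method and the questions, and no number. The forecaster reasoned that a tertiary amide would be a weak acceptor because its nitrogen lone pair would feed the carbonyl. The forecaster thought that the piperazine unit might twist the amide somewhat out of conjugation with the alkene. The forecaster reasoned that the two substituents on the alkene should count against it as well. The forecaster argued that conjugation between the alkene and its aryl ring would be partly sacrificed at the saddle point. The forecaster assumed that the ortho chlorine would twist that ring near C4. The forecaster reasoned that a barrier counted from the bound partners would include the loss of their contacts. From these reasons the forecaster inferred one figure for the barrier.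

For the two new bonds the forecaster pictured two competing effects. The forecaster reasoned that the amide alone would polarize the alkene so that C4 would bond first. The forecaster thought that the aryl group on C4 would stabilize benzylic character at that carbon and would hinder approach there. The forecaster concluded that this would favour earlier bond formation at C8, next to the amide. The forecaster judged that the weak polarization from the amide should not outweigh the aryl effects. The forecaster expected C8-C5 to be slightly shorter than C4-C3 and put a figure on each.

Now the calculation. Behind both geometries and energies stands OrbMol v2, a neural network potential. The potential mimics ωB97M-V with def2-TZVPD. Energies and geometries both carry a correction from a small network trained on related steps at the potential's target DFT level. Barriers count from the two partners' complex, as gas-phase electronic energy.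

The computation shows a 20.1 kcal/mol barrier. The blind forecast of 24.0 kcal/mol for the barrier lay 3.9 kcal/mol too high. Comparing the two sides of the step, the computed structures have a -19.1 kcal/mol reaction energy, between the minima at either end. The barrier counts from a single arrangement and conformer of the partners, and a lower one is not ruled out.

Next, how far the bonds have come. GFN2-xTB gave charges and Wiberg bond orders. The two bonds that form show C4-C3 with a bond order of 0.35 in the transition state and C8-C5 with a bond order of 0.31. The alkene of the substrate shows C8-C4 with a bond order of 1.43. The diene unit of the cyclopentadiene shows C3-C1 with a bond order of 1.45, C1-C2 with a bond order of 1.41 and C2-C5 with a bond order of 1.46.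

The product has C4-C3 of length 1.57 Å at the path's end and C8-C5 at 1.57 Å at the product end.

Then the geometry of the new bonds themselves: the calculation gives C4-C3 of length 2.14 Å at the transition state. The guess of 2.27 Å for C4-C3 lay 0.13 Å too long. C8-C5 in the transition state, 2.24 Å, is longer than C4-C3, 2.14 Å. The forecaster's expectation that C8-C5 would be the shorter of the two did not hold. The blind guess of 2.17 Å for C8-C5 at the saddle point came out 0.07 Å too short. The carbonyl group on the alkene lies under the diene (endo), and the other approach is not told here.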